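The chloro member: `C[C:6](C)=[C:5]=O.Cl[C:8]#[CH:9]>>C[C:6]1(C)[C:5](=O)[C:8](Cl)=[CH:9]1`. The difluoromethyl member: `C[C:6](C)=[C:5]=O.FC(F)[C:8]#[CH:9]>>C[C:6]1(C)[C:5](=O)[C:8](C(F)F)=[CH:9]1`. Taken from left to right as drawn, each of the two reactions is a [2+2] cycloaddition of a ketene with an alkyne to a cyclobutenone.

The left-hand side of both reactions holds the same ketene, in which C6 carries two methyl groups and is doubly bonded to C5, and C5 is doubly bonded to oxygen. Beside the ketene stands a terminal alkyne, with C8 and C9 joined by a triple bond and a hydrogen on C9. The right-hand side of each reaction is one molecule, a cyclobutenone with a four-membered ring. Its ring atoms, in sequence, are C5, C6, C9 and C8. The right-hand side has two new bonds, C6-C9 and C5-C8. No bond is gone outright: C6-C5, double on the left, is single on the right, and C8-C9, triple on the left, is double on the right. The one group that is changed stands on C8. The chloro member has a chlorine atom there; the difluoromethyl member has a difluoromethyl group, whose carbon bears two fluorines and one hydrogen. On each side the group is bonded directly to C8, an atom whose bonds change: an alkyne carbon on the left, and on the right a ring carbon next to C5, the carbonyl carbon, and doubly bonded to C9.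

A difference of 1.0 kcal/mol or less is too close to call; above that, the lower reaction energy is the more negative or less positive one; for both members the reaction energy is taken between the separate, relaxed molecules of the two sides, right-hand side less left-hand side; structures are not part of the comparison: reactants and products are those of B3LYP-D3(BJ)/def2-SVP, and so are the harmonic frequencies; the level B3LYP-D3(BJ)/def2-SVP and the gas phase are common to the four reaction energies; each free energy is that of ideal gases at 1 atm and 298.15 K; a product that is one molecule has less free motion than the two reactants had, and only the free energy counts that loss of entropy. In electronic energy, -52.1 kcal/mol is computed as the reaction energy of the chloro member, -48.4 kcal/mol as that of the difluoromethyl member: the chloro member is lower in reaction energy by 3.7 kcal/mol. In free energy the chloro member shows a reaction energy of -37.0 kcal/mol, the difluoromethyl member one of -32.1 kcal/mol, so that the chloro member lies 4.9 kcal/mol lower. The difference, the difluoromethyl member's reaction energy less the chloro member's, is what a formal exchange would cost or give: the difluoromethyl member's reaction forwards together with the chloro member's backwards. Between electronic energy and free energy the shifts in reaction energy are +15.1 kcal/mol for the chloro member, +16.3 kcal/mol for the difluoromethyl member; the difference was +3.7 kcal/mol and becomes +4.9 kcal/mol: a change of 1.2 kcal/mol. The count for this class covers 83 pairs built from 74 reactions: one reaction energy shifts by 15.9 kcal/mol and a pair's difference by 0.7 kcal/mol (median sizes); in eight pairs out of ten the difference changes by 1.4 kcal/mol at most; of 77 pairs with a lower member in electronic energy, that member is still the lower in free energy in 70, the other one in none, and the call is too close in 7; this pair was itself counted for the class. If a further pair from the class is to be judged, no correction is applied: the difference in electronic energy is taken over in free energy, and eight times out of ten that misses by 1.4 kcal/mol or less; in 70 of the 77 ranked pairs the lower member stays the same; single reaction energies are shifted at least twice as much, 15.9 kcal/mol against 0.7 kcal/mol in the median; the accuracy of the harmonic treatment is not what these counts test. Held against that rule, this pair's difference changes by 1.2 kcal/mol, within the rule's 1.4 kcal/mol; in electronic energy as in free energy, the lower reaction energy belongs to the chloro member.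

How often such an estimate holds was counted on some computed cases of the class; for further cases it may hold less often.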